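`CO[C:2](=O)[C@:3]1(C)[CH:5]=[CH:9][C:4](c2ccc(Cl)cc2)=[CH:8]1>>CO[C:2](=O)[C@@H:8]1[C:3](C)=[CH:5][CH:9]=[C:4]1c1ccc(Cl)cc1`

`CO[C:2](=O)[C@@:3]1(C)[CH:5]=[CH:9][C:4](c2cc(F)cc(F)c2)=[CH:8]1>>CO[C:2](=O)[C@H:8]1[C:3](C)=[CH:5][CH:9]=[C:4]1c1cc(F)cc(F)c1`

Taken from left to right as drawn, each of the two reactions is a [1,5]-sigmatropic shift of an acyl group around a cyclopentadiene ring.

The single change between the two structures is the aryl group on C4: 4-chlorophenyl in the 4-chlorophenyl member, 3,5-difluorophenyl in the 3,5-difluorophenyl member. Each left-hand side is a five-membered carbon ring with two ring double bonds. There, C3 is a saturated ring carbon that holds a methyl group and the methyl ester, attached through its carbonyl carbon C2, and the ring double bonds are C5-C9 and C4-C8. Each right-hand side is an isomer of its left-hand side, again with a five-membered carbon ring. On that side the ester group stands on C8, which also carries a hydrogen. In both members the right-hand side has the new bond C2-C8, and the bond C2-C3 is lost. Within the ring, C3-C5 rises to a double bond and C4-C9 rises to a double bond, while C8-C4 drops to a single bond and C9-C5 drops to a single bond. The aryl group is bonded to C4 on each side. C4 is therefore itself an atom whose ring bonds change, through C4-C9 and C8-C4. It is also the direct ring neighbour of C8, the atom that holds C2 on the right-hand side, and C8 separates it from C3, the atom that holds C2 on the left-hand side.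

Structures are not part of the comparison: reactants and products are those of B3LYP-D3(BJ)/def2-SVP, and so are the harmonic frequencies; which member has the lower, that is the more negative, reaction energy is said only for differences above 1.0 kcal/mol; a reaction energy is, for both members, the difference between the reactant and the product, each at its lowest located minimum, left-hand side subtracted from right-hand side; what is compared throughout is the reaction energy at B3LYP-D3(BJ)/def2-SVP in the gas phase; free energy is meant at 298.15 K, with each molecule as an ideal gas at 1 atm.

For the reaction energy in electronic energy the calculation returns -6.7 kcal/mol for the 4-chlorophenyl member and -6.8 kcal/mol for the 3,5-difluorophenyl member; the two differ by 0.1 kcal/mol: too close to call.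

The 4-chlorophenyl member has a reaction energy of -7.4 kcal/mol in free energy, the 3,5-difluorophenyl member one of -5.3 kcal/mol; the two differ by 2.1 kcal/mol, with the 4-chlorophenyl member the lower.

The difference, the 3,5-difluorophenyl member's reaction energy less the 4-chlorophenyl member's, is itself a reaction energy: that of a formal exchange, the 3,5-difluorophenyl member's reaction run forwards and the 4-chlorophenyl member's run backwards.

From electronic energy to free energy, -0.7 kcal/mol is the shift of the 4-chlorophenyl member's reaction energy and +1.5 kcal/mol that of the 3,5-difluorophenyl member's; the difference between the two changes by 2.2 kcal/mol, from -0.1 kcal/mol to +2.1 kcal/mol.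

From 121 reactions of this class 126 pairs were formed and counted: one reaction energy shifts by 0.8 kcal/mol and a pair's difference by 0.4 kcal/mol (median sizes); in eight pairs out of ten the difference changes by 1.1 kcal/mol at most; of 60 pairs with a lower member in electronic energy, that member is still the lower in free energy in 49, the other one in none, and the call is too close in 11; this pair is one of the pairs counted for the class.

If a further pair from the class is to be judged, take the difference as it stands in electronic energy and use that value in free energy: eight pairs out of ten stay within 1.1 kcal/mol; the ranking is kept in 49 of 60 ranked pairs; for a single reaction energy the median shift is 0.8 kcal/mol: at least twice a difference's 0.4 kcal/mol; what is measured is the change of the kind of energy, not the error of the harmonic treatment.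

For this pair the rule is off by 2.2 kcal/mol, a miss outside the 1.1 kcal/mol that covers eight pairs in ten; and a ranking is possible in free energy (the 4-chlorophenyl member lower) but not in electronic energy.

How often such an estimate holds was counted on some computed cases of the class; for further cases it may hold less often.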